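Start with the reactant, `O=[C:8]1[C@@H:1]2[C@H](c3ccncc3)C[C@@H:7]([CH:9]=[CH:5]2)[O:6]1`, and read off what sits on its reacting atoms. C1 carries the carbonyl carbon C8 and stands next to the ring carbon that bears the pyridyl group. C7 carries the ring oxygen O6 and stands next to a methylene group. C5 and C9, joined by a double bond, link C1 to C7 through a second bridge. The full reaction as drawn is `O=[C:8]1[C@@H:1]2[C@H](c3ccncc3)C[C@@H:7]([CH:9]=[CH:5]2)[O:6]1>>O=[C:8]=[O:6].c1cc([C@@H]2C[CH:7]=[CH:9][CH:5]=[CH:1]2)ccn1`.

As drawn, from left to right, this step is a retro-Diels-Alder loss of carbon dioxide from the bicyclic adduct of a 2-pyrone and an alkene.

Which bonds have to change? Two bonds break, C1-C8 and C7-O6. C5-C9 drops to a single bond, C1-C5 and C7-C9 rise to double bonds, and O6-C8 rises to a double bond.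

What would you expect from the structures alone? The forecaster judged that the pyridyl group would do little from its saturated carbon. It reasoned that the path should run as one continuous stage through a single saddle. The forecaster thought C7-O6 the more polar and weaker bond, and it expected C1-C8 to lag. It argued that a moderate driving force should place the transition state roughly midway. It also guessed a value for the barrier, since the bonds would have to break against that moderate driving force.

Now you can follow the path. Barriers are counted from the minimum at the reactant end of the path; unless something else is named they are given in electronic energy, in the gas phase, at B3LYP-D3(BJ)/def2-SVP. Charges are IAO charges and bond orders are Wiberg bond orders in the IAO basis.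

Keep your eye on C1-C8 and C7-O6: at 4% of the stretch of the path in which the bonds change the electronic energy at B3LYP-D3(BJ)/def2-SVP in the gas phase is 7.9 kcal/mol above the minimum at the reactant end of the path, with C1-C8 at 1.54 Å (bond order 0.92), C7-O6 at 1.65 Å (0.80).

Where does the transition state lie? The transition state lies at 52% of the stretch of the path in which the bonds change.

And how do C1-C8 and C7-O6 stand there? At 52% of the stretch of the path in which the bonds change the electronic energy at B3LYP-D3(BJ)/def2-SVP in the gas phase is 31.5 kcal/mol above the minimum at the reactant end of the path, with C1-C8 at 1.79 Å (bond order 0.60), C7-O6 at 2.21 Å (0.26).

Do the two bonds go in a particular order? The blind forecast that C7-O6 would change before C1-C8 along the path holds: along the path C1-C8 lags behind C7-O6. For the two bonds in turn, C7-O6 reaches half of its change at 38% of the stretch of the path in which the bonds change, and C1-C8 reaches half of its change at 60% of that stretch.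

The blind forecast that the transition state would be central holds: the two breaking bonds have made 54% of their change in bond order at the transition state, on average: by that measure (under 40% early, over 60% late) it is central; where it lies on the way, in per cent of the stretch, is another measure.

As for the shape of the path, the blind forecast that the path would run in one stage holds: along the path the bonds change in one stage.

How high is the saddle? The climb comes out as a 38.5 kcal/mol barrier in electronic energy above the minimum at the reactant end of the path at ωB97M-V/def2-TZVP//B3LYP-D3(BJ)/def2-SVP in the gas phase. Beside it stands a 31.5 kcal/mol barrier in electronic energy above the minimum at the reactant end of the path at B3LYP-D3(BJ)/def2-SVP in the gas phase. The blind forecast of 32.0 kcal/mol for the barrier in electronic energy above the minimum at the reactant end of the path at B3LYP-D3(BJ)/def2-SVP in the gas phase was 0.5 kcal/mol too high, which counts as a hit.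

Return now to C1-C8 and C7-O6 for one more look: at 96% of the stretch of the path in which the bonds change the electronic energy at B3LYP-D3(BJ)/def2-SVP in the gas phase is 11.4 kcal/mol above the minimum at the reactant end of the path, with C1-C8 at 2.36 Å (bond order 0.10), C7-O6 at 2.52 Å (0.02).

At 96% of that stretch the path is not yet at its end: the energy there lies 20.1 kcal/mol above the minimum at the product end of the path. The calculation gives the step a -8.7 kcal/mol reaction energy in electronic energy between the minima at the two ends of the path at B3LYP-D3(BJ)/def2-SVP in the gas phase.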